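`N[C:9](=O)[C:3](N)(N)[C-:4]=[NH2+:6]`

Let us stand at the board and take the forecaster's first thought as it came. The forecaster reasoned that the carbon drawn with a negative charge next to a positively charged nitrogen should be read as an amino-substituted carbene. The forecaster pictured C4 with two bonds and a lone pair, and it thought that N6 would donate into the empty orbital on that carbon. Such a carbon should be nucleophilic, and the forecaster judged the acyl carbon C9 to be the closest electrophile.

We draw the reactant as `N[C:9](=O)[C:3](N)(N)[C-:4]=[NH2+:6]` and the product as `N[C:9](=O)[C:4]([NH2:6])=[C:3](N)N`. What we can read off these drawings is plain. C9 carries the carbonyl oxygen and an amino group, and it sits on C3, which bears two further amino groups. In the product C9 sits on C4. So the carboxamide group moves from one carbon to its neighbour: C9-C4 forms and C9-C3 breaks. The three carbons C3, C4 and C9 make up a ring of three atoms while the group is on its way. The formal charges on C4 and N6 are gone in the product as drawn.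

Now the rest of the forecaster's reasoning. The forecaster thought that the lone pair on C4 would attack C9 and that C9-C3 would let go as the bridged arrangement is passed. The forecaster argued that the carbonyl oxygen could take up negative charge while C9 is bound to both carbons, so that the migration should be helped. The forecaster held that the reactant should be a high-energy species and that the product should be a conjugated neutral alkene. The step was therefore expected to run strongly downhill. From that the forecaster inferred a modest barrier, and it expected a transition state on the early side. The breaking bond was expected to be only modestly stretched, and the forming bond was expected to be still long.

We turn to the geometry. At the saddle point the calculation gives lengths of 2.02 Å for C9-C4 and 1.89 Å for C9-C3 at the transition state. For the ends of the path it gives C9-C3 at 1.56 Å at the reactant end of the path and C9-C4 at 1.47 Å at the product end of the path. The saddle point carries a single imaginary frequency of 485i cm-1, and in that motion C9-C3 makes up 53% of the stretching of the two forming and breaking bonds in the imaginary mode.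

How far have the bonds changed there? A word on the terms we use: by bond order is meant the Wiberg bond order in the IAO basis, by charge the IAO charge, at B3LYP-D3(BJ)/def2-SVP. The calculation gives a bond order of 0.36 for C9-C4 at the transition state and a bond order of 0.45 for C9-C3. Around them it gives a bond order of 1.32 for C4-N6 and a bond order of 1.19 for C4-C3. In terms of progress, on average the two forming and breaking bonds stand at 41% of their change in bond order. As for the course of the path, along the path the bonds change in one stage. The migrating carbon is what we ask about next, and the calculation puts 0.42 e on C9 at the reactant end of the path and 0.38 e on C9 at the transition state.

Now we need energies, and we fix the convention: barriers are counted from the minimum at the reactant end of the path; unless something else is named they are given in electronic energy, in the gas phase, at ωB97M-V/def2-TZVP//B3LYP-D3(BJ)/def2-SVP. The calculation gives a reaction energy of -39.3 kcal/mol in electronic energy between the minima at the two ends of the path at ωB97M-V/def2-TZVP//B3LYP-D3(BJ)/def2-SVP in the gas phase. For the climb, on this one geometry the barrier in electronic energy above the minimum at the reactant end of the path in the gas phase comes to 19.7 kcal/mol at B3LYP-D3(BJ)/def2-SVP, 20.6 kcal/mol at M06-2X/def2-TZVP and 22.4 kcal/mol at ωB97M-V/def2-TZVP.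

That leaves the guesses, which we take one at a time. On the forming bond, the blind forecast of 2.05 Å for C9-C4 at the transition state came out 0.03 Å too long, which counts as a hit. On the breaking bond, the forecast of 1.85 Å for C9-C3 came out 0.04 Å too short, which counts as a hit. On the place of the saddle point along the path, the blind forecast that the transition state would be early does not hold: the saddle point is central. On the height of the climb, the blind forecast of 13.0 kcal/mol for the barrier in electronic energy above the minimum at the reactant end of the path at ωB97M-V/def2-TZVP//B3LYP-D3(BJ)/def2-SVP in the gas phase came out 9.4 kcal/mol too low.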